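In `N#C[C@H:7]1CN=C[NH:4]1>>N#C[C-:7]1CN=C[NH2+:4]1` the bond N4-H7 has to be made and the bond C7-H7 has to be broken. The steps of one class all share one pattern of changing bonds between the same elements; in this step a hydrogen-nitrogen bond forms and a carbon-hydrogen bond breaks; the members are steps that start from one molecule, taken from two public data sets and computed anew. Membership goes by the changing bonds and by which of them share an atom, not by what else the molecule bears; the largest member has 9 non-hydrogen atoms.

The reactant is a neutral five-membered ring of three carbon atoms and two nitrogen atoms. C7 is a drawn stereocentre: it carries H7, the cyano group, a ring methylene carbon and N4. N4 is a ring nitrogen with one hydrogen of its own, and its two ring bonds run to C7 and to a ring methine carbon. That methine carbon is joined by a double bond to the other ring nitrogen, and this nitrogen is bonded to the methylene carbon, which closes the ring. C7 and N4 are direct neighbours in the ring, so H7 passes between two atoms that are bonded to each other. In the product, C7 carries a formal negative charge and three bonds, to the cyano group, the methylene carbon and N4, while N4 bears the former H7 beside its own hydrogen and a formal positive charge.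

Counted from the minimum at the reactant end of the path: electronic energies, gas phase, geometries from B3LYP-D3(BJ)/def2-SVP throughout. At B3LYP/def2-SVP this step's barrier is 75.8 kcal/mol, at B3LYP-D3(BJ)/def2-SVP 75.7 kcal/mol: a move by -0.1 kcal/mol. The 223 steps of its class computed alike show -0.2 kcal/mol in the median for that change, eight of ten between -0.6 kcal/mol and +0.2 kcal/mol: this step lies inside that span. In the median the class hardly moves, by -0.2 kcal/mol: what matters is the allowance; what carries over to a next step computed alike is the barrier at B3LYP/def2-SVP plus the class's median, with an allowance of 0.4 kcal/mol, as an estimate of the barrier at B3LYP-D3(BJ)/def2-SVP: in the class itself that held for eight of ten or more of the steps. With nothing added this step's barriers at B3LYP/def2-SVP and at B3LYP-D3(BJ)/def2-SVP lie 0.1 kcal/mol apart; the sum with the median, 75.6 kcal/mol, is 0.1 kcal/mol off, within the allowance. The 223 steps counted include this step.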